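Look at the groups on the reacting atoms in `CC(C)=[C:2]1[O:4][C:9](=O)[C@H:3]1c1ncco1>>CC(C)=[C:2]=[O:4].O=[C:9]=[CH:3]c1ncco1`. The step drawn here, read from left to right, is a [2+2] cycloreversion of a 4-alkylidene beta-lactone to two ketenes. What sits on C2? A double bond out of the ring, to a carbon that carries two methyl groups. And on C3? One hydrogen and an oxazole ring, bound through the carbon that stands between its nitrogen and its oxygen; you can also see that C3 is a stereocentre. C9 carries a carbonyl oxygen. These three carbons and O4 form a four-membered ring, in the order C2, O4, C9, C3. Which bonds break? Two of them: C3-C2 and C9-O4. What becomes of the other two ring bonds? C3-C9 rises to a double bond, and O4-C2 rises to a double bond. Now read the right-hand side. C2 and O4 belong to `CC(C)=[C:2]=[O:4]`, where C2 stands between O4 and the carbon with the two methyl groups. C3 and C9 belong to `O=[C:9]=[CH:3]c1ncco1`, the ketene that bears the oxazole ring on C3. Nothing was optimised in a solvent model: the gas-phase geometries are kept, and the energy in such a model is computed on them as they are; each barrier stands above the reactant at its lowest located minimum; the barriers told here are electronic energies, all at B3LYP-D3(BJ)/def2-SVP. For this step a barrier of 55.4 kcal/mol in the gas phase stands beside one of 53.4 kcal/mol in a conductor-like polarizable continuum model of toluene; the shift with the change of medium is -2.0 kcal/mol. Among the steps counted for the class, 55 in all, the barrier shifts by a median of -2.5 kcal/mol, in eight of ten steps by -3.6 kcal/mol to -1.5 kcal/mol; this step, itself counted, lies within that span. For a further step that belongs to this class, the class's rule gives that step's barrier in the conductor-like model of toluene as the one in the gas phase less 2.5 kcal/mol, the margin being 1.1 kcal/mol (so far does the span reach from its median); the margin takes up the spread of the shift: how near a continuum model comes to a real solvent is another matter. Carried out on this step, the rule gives 55.4 kcal/mol less 2.5 kcal/mol, that is 52.9 kcal/mol; the barrier computed in the conductor-like model of toluene is 53.4 kcal/mol; the gap, 0.5 kcal/mol, lies inside the margin; without the 2.5 kcal/mol of the rule the gap is 2.0 kcal/mol.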